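How far does the barrier of the step `CC[S@@:8](=O)COC.C1CC1[C:9](=[O:3])[O:5][OH:4]>>CC[S:8](=O)(COC)=[O:4].C1CC1[C:9]([OH:3])=[O:5]` differ from one level of theory to another?

Two bonds have to form, S8-O4 and H4-O3, and two have to break, O4-H4 and O4-O5. In the same step O5-C9 rises to a double bond and C9-O3 drops to a single bond. Read from the structures, O4 leaves the peroxy chain of the peracid and ends on S8, which carries one oxygen on the left and two on the right. H4 passes from O4 to O3, the carbonyl oxygen of the peracid, and O5 stays on C9 as the new carbonyl oxygen. The three-membered ring on C9 and the ethyl and methoxymethyl groups on S8 stand unchanged on both sides. As drawn, from left to right, this step is an oxidation of a sulfoxide to a sulfone by a peracid. The barrier is computed for the neutral sulfoxide and the neutral peracid in the gas phase, so it gives no rate, and this step alone does not show how a sulfoxide compares with its sulfide.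

The saddle point and the minima on both sides were optimised at B3LYP-D3(BJ)/def2-SVP, and every other level is a single point on those structures. How high does the saddle point stand above the separated molecules? How far does that height differ once the dispersion term is taken away, once the basis set is exchanged, and once both functional and basis set are exchanged? And what does the whole step come to in energy at each level? What follows is electronic energy at B3LYP-D3(BJ)/def2-SVP in the gas phase, with each barrier counted from the separated molecules, wherever nothing else is named.

The shifts come first. The dispersion term is the opening item: at B3LYP-D3(BJ)/def2-SVP, in electronic energy, the D3(BJ) dispersion term lowers the barrier, counted from the separated molecules, by 4.4 kcal/mol. Exchanging the basis set is the next item: with B3LYP-D3(BJ)/def2-SVP as the reference, B3LYP-D3(BJ)/6-31G(d)//B3LYP-D3(BJ)/def2-SVP moves the barrier, counted from the separated molecules, by no more than 0.6 kcal/mol, in electronic energy in the gas phase: the two values count as about the same. Two single points remain, each taken in turn. For the first of them, with B3LYP-D3(BJ)/def2-SVP as the reference, M06-2X/6-311+G(d,p)//B3LYP-D3(BJ)/def2-SVP gives a barrier, counted from the separated molecules, that is 14.1 kcal/mol higher, in electronic energy in the gas phase. The last single point closes the shifts: with B3LYP-D3(BJ)/def2-SVP as the reference, M06-2X/def2-TZVP//B3LYP-D3(BJ)/def2-SVP gives a barrier, counted from the separated molecules, that is 16.2 kcal/mol higher, in electronic energy in the gas phase.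

Now the barriers themselves, in the same order of levels. Keeping the structures of the saddle point and of the minima on both sides as B3LYP-D3(BJ)/def2-SVP gave them, the barrier in electronic energy above the separated molecules in the gas phase is 3.9 kcal/mol at B3LYP-D3(BJ)/def2-SVP, 8.3 kcal/mol at B3LYP/def2-SVP, 3.3 kcal/mol at B3LYP-D3(BJ)/6-31G(d), 18.0 kcal/mol at M06-2X/6-311+G(d,p) and 20.1 kcal/mol at M06-2X/def2-TZVP.

Last comes the energy of the whole step, from sulfoxide and peracid to sulfone and acid, taken in the same order of levels. The step as drawn has a reaction energy that comes to -54.2 kcal/mol between the separate, relaxed molecules of the two sides, in electronic energy at B3LYP-D3(BJ)/def2-SVP in the gas phase. Taking away the dispersion term leaves a reaction energy that comes to -53.0 kcal/mol between the separate, relaxed molecules of the two sides, in electronic energy at B3LYP/def2-SVP//B3LYP-D3(BJ)/def2-SVP in the gas phase. The exchange of basis set gives a reaction energy that comes to -56.3 kcal/mol between the separate, relaxed molecules of the two sides, in electronic energy at B3LYP-D3(BJ)/6-31G(d)//B3LYP-D3(BJ)/def2-SVP in the gas phase. The next single point yields a reaction energy that comes to -57.9 kcal/mol between the separate, relaxed molecules of the two sides, in electronic energy at M06-2X/6-311+G(d,p)//B3LYP-D3(BJ)/def2-SVP in the gas phase. The final single point comes out with a reaction energy that comes to -70.7 kcal/mol between the separate, relaxed molecules of the two sides, in electronic energy at M06-2X/def2-TZVP//B3LYP-D3(BJ)/def2-SVP in the gas phase. Outside that comparison, ωB97M-V/def2-TZVP, which benchmarks usually find more accurate, gives this step a barrier of 16.7 kcal/mol on the same geometries.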